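`[H]/N=[C:1]([C:8](C)=O)/[CH:6]=[N:7]/O`

Four atoms make up the ring in which this step changes its bonds at the saddle point: C1, C6, N7 and C8. You have the whole reaction here: `[H]/N=[C:1]([C:8](C)=O)/[CH:6]=[N:7]/O>>C[C:8](=O)[N:7](O)[CH:6]=[C:1]=N`. The steps classed with this one are steps that start from one molecule, taken from a public data set and computed anew; they share one pattern of bonds with it: a carbon-nitrogen bond forms, a carbon-carbon bond breaks, a carbon-carbon single bond becomes a double bond and a carbon-nitrogen double bond becomes a single bond. For the class it counts which bonds change and which of them share an atom, nothing else in the molecule; no member has more than 10 non-hydrogen atoms.

What do you start from? You start from one neutral open chain, with no formal charge on any atom. In the middle stands C1, which carries a double bond to an imine nitrogen, and that nitrogen bears one hydrogen. On one side of C1 you find C8, the carbonyl carbon of an acetyl group, with its oxygen and its methyl group. On the other side you find C6, which bears one hydrogen and a double bond to N7. N7 has two neighbours, C6 and the oxygen of a hydroxyl group, which makes this end of the chain an oxime.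

Which bonds change? Take C8: the C8-C1 bond breaks and the C8-N7 bond forms. Now take the two bonds between them: the C1-C6 bond rises to a double bond, and the C6-N7 bond drops to a single bond.

And what do you end with? You end with another open chain, in which N7 has three neighbours, one of them the acetyl group, and C1 has double bonds on both sides, to C6 and to its nitrogen.

Both barriers count from the minimum at the reactant end of the path, at B3LYP-D3(BJ)/def2-SVP in the gas phase, with geometries and harmonic frequencies of that level; in this class one molecule passes through the saddle point. At absolute zero the vibrations still hold energy, the zero-point energy; its change up to the saddle point corrects the electronic barrier. A correction of -2.7 kcal/mol leads from this step's barrier of 67.5 kcal/mol in electronic energy to 64.8 kcal/mol with zero-point energy. In the 281 steps counted for this class the median correction is -2.1 kcal/mol, four in five from -3.2 kcal/mol to -1.4 kcal/mol; this step's correction lies inside that range. The rule to carry over: electronic barrier less 2.1 kcal/mol gives the barrier with zero-point energy, within 1.1 kcal/mol for at least four in five counted steps. The rule's answer for this step is 65.4 kcal/mol, the calculated barrier 64.8 kcal/mol; they part by 0.6 kcal/mol: inside the margin.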